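The tert-butyl member is drawn as `CC(C)(C)[C+]([CH:9]=[CH2:5])[CH:6]=[CH2:8]>>CC(C)(C)C1=[CH:6][CH2:8][CH2:5][CH+:9]1`, and the acetoxy member as `CC(=O)O[C+]([CH:9]=[CH2:5])[CH:6]=[CH2:8]>>CC(=O)OC1=[CH:6][CH2:8][CH2:5][CH+:9]1`.

Read from left to right, both reactions drawn here are of one class: each is a 4 pi electrocyclic ring closure of a pentadienyl cation.

One group is exchanged between the two structures: the tert-butyl group of the tert-butyl member stands in the acetoxy member as an acetoxy group, attached through its single-bonded oxygen. Each reactant is an open chain of five carbons with the formal positive charge on the middle carbon, which is unlabelled and carries the exchanged group. Two arms branch from that carbon, C5-C9 and C6-C8, each drawn as a double bond with a methylene end at C5 or C8. In both reactions one bond forms, C5-C8, between these methylene ends, and none is drawn as breaking. C5-C9 and C6-C8 each drop to a single bond. The exchanged group sits on neither end of the new bond: its carbon is bonded to C6 and C9, and these are bonded to C8 and C5. Each product is a five-membered ring of those five carbons, with a double bond from C6 to the carbon bearing the group and the formal positive charge on C9.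

The energies in both media rest on the geometries optimised in the gas phase; a gap is called only where it is larger than 1.0 kcal/mol; electronic energy and the level B3LYP-D3(BJ)/def2-SVP apply to every barrier here; either member's barrier starts from the reactant at its lowest located minimum. In the gas phase one finds a barrier of 7.8 kcal/mol for the tert-butyl member and of 14.0 kcal/mol for the acetoxy member, a gap of 6.2 kcal/mol with the tert-butyl member as the lower. The tert-butyl member comes to a barrier of 6.6 kcal/mol in a conductor-like polarizable continuum model of toluene, the acetoxy member to one of 12.6 kcal/mol: the tert-butyl member has the lower barrier, by 6.0 kcal/mol. The change from the gas phase to the conductor-like model of toluene moves the tert-butyl member's barrier by -1.2 kcal/mol and the acetoxy member's by -1.4 kcal/mol; taken as the acetoxy member's barrier less the tert-butyl member's, the gap is +6.2 kcal/mol in the gas phase and +6.0 kcal/mol in the conductor-like model of toluene, a move of 0.2 kcal/mol. Across 44 counted pairs of 31 reactions in this class, 1.4 kcal/mol is the median size of a barrier's move and 0.7 kcal/mol that of a gap's; eight of ten gaps move by 1.1 kcal/mol or less; the order that is called in the gas phase, in 39 pairs, stands in the conductor-like model of toluene in 37, is turned round in none and is too close to call in 2; this pair is one of those counted. If a further pair of this class is in question, the estimate of the gap in the conductor-like model of toluene is the gap in the gas phase, to within 1.1 kcal/mol in eight cases of ten; against a gap's 0.7 kcal/mol, a barrier's own median move is 1.4 kcal/mol: twice as much or more; none of these numbers says how accurate the continuum model is. This pair's own move of the gap, 0.2 kcal/mol, lies within the 1.1 kcal/mol that covers eight cases of ten; and the order stands: the lower barrier is the tert-butyl member's in the gas phase and in the conductor-like model of toluene.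

How often such an estimate holds was counted on some computed cases of the class; for further cases it may hold less often.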